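As drawn in `COC(=O)[N:5]=[N+:8]=[N-:2].c1cc(C[C:3]#[CH:9])co1>>COC(=O)[n:5]1[n:8][n:2][c:3](Cc2ccoc2)[cH:9]1`, a methoxycarbonyl group sits on N5 at one end of the azide chain, its carbonyl carbon being the atom bonded to N5, while N2 at the other end carries no substituent. On the alkyne, C9 is the terminal carbon and bears one hydrogen, and C3 bears a methylene group that links it to a furan ring, at a ring carbon one position removed from the ring oxygen. The step drawn here, read from left to right, is a 1,3-dipolar cycloaddition of an azide to an alkyne. The left side holds two molecules: methyl azidoformate and the terminal alkyne with its furylmethyl substituent. The right side holds one molecule, a triazole, whose five-membered ring is built from three nitrogens and two carbons. Two bonds are new on the product side: N5-C9 forms between the ester-bearing nitrogen and the hydrogen-bearing carbon, and N2-C3 forms between the unsubstituted end of the azide chain and the carbon carrying the methylene group. This pairing places the ring's two substituents on N5 and C3, with C9 between them. No connection between two atoms is gone on the product side. Three existing bonds are drawn differently: C9-C3 is a triple bond on the left and a ring bond on the right, and N5-N8 and N8-N2 are double bonds of the azide chain on the left and ring bonds on the right. The formal charges of the azide, positive on N8 and negative on N2, are absent from the product as drawn. Both reaction energies are taken between the separate, relaxed molecules of the two sides, the reactant side's energy being taken off the product side's; everything here is at B3LYP-D3(BJ)/def2-SVP in the gas phase, the geometries and harmonic frequencies too; throughout this class two molecules become one. The correction of this step is +4.6 kcal/mol: its reaction energy is -69.7 kcal/mol in electronic energy and -65.1 kcal/mol with zero-point energy. Every vibration keeps some energy even at absolute zero, its zero-point energy; where two molecules join, part of their translation and rotation turns into new vibrations, which add to the product side's zero-point energy. Over all 22,029 computed steps in which two molecules become one, whatever their class, none larger than 28 non-hydrogen atoms, the middle one of the corrections is +4.5 kcal/mol; four in five stay between +3.4 kcal/mol and +5.6 kcal/mol; without a class to go by, the estimate is the electronic reaction energy plus 4.5 kcal/mol, give or take 1.1 kcal/mol. That count is mostly of cycloadditions, though, and a whole class of any kind can lie outside its margin. Within the class, over 427 counted steps, the correction has its median at +4.9 kcal/mol; +4.3 kcal/mol to +5.3 kcal/mol holds four of five; this step lies inside that range. For a further step of the class: add 4.9 kcal/mol to its electronic reaction energy to obtain the one with zero-point energy; margin 0.6 kcal/mol, that range's farthest reach from its median; neither margin says how accurate a reaction energy is at this level: each measures the spread of the correction. For this step the count of molecules alone leads to -65.2 kcal/mol, the calculation to -65.1 kcal/mol: a gap of 0.1 kcal/mol, inside the count's margin of 1.1 kcal/mol. Worked with the class's median, -69.7 kcal/mol plus 4.9 kcal/mol comes to -64.8 kcal/mol, 0.3 kcal/mol from the computed -65.1 kcal/mol, inside the class's margin of 0.6 kcal/mol; here the coarser rule comes nearer.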